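`N=[C:8]=[N:7][CH2:3][C:5](=O)O`

The bonds of this step change in a ring of four reacting atoms at the saddle point, C3, C8, N7 and C5, and the reaction as drawn is `N=[C:8]=[N:7][CH2:3][C:5](=O)O>>[H]/N=[C:8]1\[N:7]([C:5](=O)O)[CH2:3]1`. In this step a carbon-carbon bond forms, a carbon-nitrogen bond forms, a carbon-carbon bond breaks and a carbon-nitrogen double bond becomes a single bond; the steps of its class, steps that start from one molecule, taken from a public data set and computed anew, all share this pattern of bonds between the same elements. The sorting looks at the changing bonds and at which of them share an atom, at nothing beyond in the molecule; the members hold up to 10 non-hydrogen atoms. The reactant is an open chain. At one end stands a nitrogen that carries a hydrogen, joined by a double bond to C8. C8 is the central carbon of a carbodiimide unit, and its second double bond runs to N7. N7 has a single bond to C3, a methylene carbon, and C3 is bonded to C5, the carbon of a carboxylic acid group. C8 and N7 carry no hydrogen, and C5 carries a carbonyl oxygen and a hydroxyl oxygen. In the step, C3-C5 breaks and C5-N7 forms, while C3-C8 forms between the methylene carbon and the central carbon. N7-C8 drops to a single bond. New in the product is a three-membered ring of C3, C8 and N7. N7 now bears the carboxylic acid group, as a carbamic acid, and C8 bears the hydrogen-carrying nitrogen as an imine outside the ring. The two barriers are taken from the minimum at the reactant end of the path; one level serves throughout, B3LYP-D3(BJ)/def2-SVP in the gas phase, for geometries and harmonic frequencies too; in this class one molecule passes through the saddle point. Vibrations keep half a quantum each even at absolute zero: the zero-point energy; its change on the way to the saddle point goes into the barrier. This step's barrier is 90.3 kcal/mol in electronic energy and 88.4 kcal/mol with zero-point energy: a correction of -1.9 kcal/mol. 99 steps of the class are counted: their median correction is -2.4 kcal/mol, and four of five run from -3.3 kcal/mol to -1.5 kcal/mol; this step's correction lies inside that range. The rule to carry over: electronic barrier less 2.4 kcal/mol gives the barrier with zero-point energy, within 0.9 kcal/mol for at least four in five counted steps. Here: 87.9 kcal/mol with the median correction, 88.4 kcal/mol by the calculation: 0.5 kcal/mol apart, inside the margin.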